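How high is the barrier of this step, and does it have one value only?

Let us start with what is drawn: `C[C:1](C)=[S+:5][O-:2].CC/[CH:3]=[CH:6]/C=O>>CC[C@@H:3]1[O:2][S:5][C:1](C)(C)[C@H:6]1C=O`. On the left, C1 carries two methyl groups and a double bond to S5, and S5 carries O2. In the second molecule, C3 carries an ethyl group, C6 carries an aldehyde group, and a double bond joins C3 to C6.

As drawn, from left to right, this step is a 1,3-dipolar cycloaddition of a sulfine (a thiocarbonyl oxide) to an alkene.

On the right, C1-C6 and O2-C3 are new bonds, and C1-S5 and C6-C3 each drop to a single bond. The product holds a ring of five atoms: C1, S5, O2, C3 and C6. The transition state is endo, with the aldehyde carbonyl group s-trans to the reacting C6-C3 double bond.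

The forecaster reasoned that the aldehyde group on C6 should bring the barrier down relative to a plain alkene. It thought that the two methyl groups on C1 would help through the filled orbital of the dipole. It reasoned that these methyl groups would also hinder the forming C1-C6 bond. The ethyl group on C3 was thought to hinder the forming O2-C3 bond as well.

For the reaction energy, the forecaster expected two new bonds to pay for the loss of a weak carbon-sulfur pi bond and a carbon-carbon pi bond. It expected the weak sulfur-oxygen single bond of the product ring to give part of that back, and it expected the groups on the new stereocentres to do the same.

Now to the calculation. What follows is electronic energy at ωB97M-V/def2-TZVP on geometries from B3LYP-D3(BJ)/def2-SVP in the gas phase wherever nothing else is named, with each barrier counted from the separated molecules. The calculation gives a barrier in electronic energy above the separated molecules at ωB97M-V/def2-TZVP//B3LYP-D3(BJ)/def2-SVP in the gas phase that comes to 18.1 kcal/mol. The blind forecast of 17.0 kcal/mol for the barrier in electronic energy above the separated molecules at ωB97M-V/def2-TZVP//B3LYP-D3(BJ)/def2-SVP in the gas phase was 1.1 kcal/mol too low, which counts as a hit.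

Your second question leads to the levels of theory: keeping the structures of the saddle point and of the minima on both sides as B3LYP-D3(BJ)/def2-SVP gave them, the barrier in electronic energy above the separated molecules in the gas phase is 6.9 kcal/mol at B3LYP-D3(BJ)/def2-SVP, 18.0 kcal/mol at M06-2X/def2-TZVP, 6.6 kcal/mol at PBE0-D3(BJ)/def2-SVP, 15.8 kcal/mol at PBE0-D3(BJ)/def2-TZVP and 18.1 kcal/mol at ωB97M-V/def2-TZVP. Taking the geometry's own level as the reference, in electronic energy in the gas phase, the change from B3LYP-D3(BJ)/def2-SVP to M06-2X/def2-TZVP//B3LYP-D3(BJ)/def2-SVP raises the barrier, counted from the separated molecules, by 11.1 kcal/mol. Staying with that reference, in electronic energy in the gas phase, the change from B3LYP-D3(BJ)/def2-SVP to PBE0-D3(BJ)/def2-SVP//B3LYP-D3(BJ)/def2-SVP moves the barrier, counted from the separated molecules, by 0.3 kcal/mol, which counts as about the same. With the same reference once again, in electronic energy in the gas phase, the change from B3LYP-D3(BJ)/def2-SVP to PBE0-D3(BJ)/def2-TZVP//B3LYP-D3(BJ)/def2-SVP raises the barrier, counted from the separated molecules, by 8.9 kcal/mol.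

Solvent comes last, with two continuum models for each of two solvents. Going from the gas phase to a conductor-like polarizable continuum model of acetonitrile at B3LYP-D3(BJ)/def2-SVP, in electronic energy, raises the barrier, counted from the separated molecules, by 3.7 kcal/mol, and going from the gas phase to the SMD (solvation model based on density) continuum model of acetonitrile at B3LYP-D3(BJ)/def2-SVP, in electronic energy, raises the barrier, counted from the separated molecules, by 3.6 kcal/mol. Going from the gas phase to a conductor-like polarizable continuum model of toluene at B3LYP-D3(BJ)/def2-SVP, in electronic energy, raises the barrier, counted from the separated molecules, by 1.9 kcal/mol, and going from the gas phase to the SMD (solvation model based on density) continuum model of toluene at B3LYP-D3(BJ)/def2-SVP, in electronic energy, raises the barrier, counted from the separated molecules, by 2.6 kcal/mol.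

The step leads to a reaction energy of -20.1 kcal/mol in electronic energy between the minima at the two ends of the path at ωB97M-V/def2-TZVP//B3LYP-D3(BJ)/def2-SVP in the gas phase. The same path carries a reaction energy of -22.1 kcal/mol in electronic energy between the minima at the two ends of the path at B3LYP-D3(BJ)/def2-SVP in the gas phase. The two sides also show a reaction energy of -27.8 kcal/mol in electronic energy between the separate, relaxed molecules of the two sides at ωB97M-V/def2-TZVP//B3LYP-D3(BJ)/def2-SVP in the gas phase. The blind forecast of -21.0 kcal/mol for the reaction energy in electronic energy between the separate, relaxed molecules of the two sides at ωB97M-V/def2-TZVP//B3LYP-D3(BJ)/def2-SVP in the gas phase was 6.8 kcal/mol too high.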